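The bonds to be made and broken can be read from the labelled reaction `C[C:2]1(C)[CH2:3][N:6](c2cccc(C#N)c2)[C:1]1=O>>C[C:2](C)=[CH2:3].N#Cc1cccc([N:6]=[C:1]=O)c1`. Two bonds break, C2-C1 and C3-N6, and they share no atom. No pair of atoms that stands apart in the reactant is joined in the products. C2-C3 rises to a double bond and N6-C1 rises to a double bond, and both of these pairs are bonded in the reactant as well.

The reactant, `C[C:2]1(C)[CH2:3][N:6](c2cccc(C#N)c2)[C:1]1=O`, is built around a four-membered ring of one nitrogen and three carbons. C1 is the carbonyl carbon of that ring and is bonded to N6 and C2. C2 carries two methyl groups and is bonded to C3, a methylene carbon, which is joined to N6. N6 carries an aryl ring with a cyano group meta to the nitrogen. The carbonyl oxygen stays on C1 throughout the drawn change. Cutting the ring at C2-C1 and C3-N6 gives two molecules: C2 and C3 end up in `C=C(C)C`, and C1 and N6 end up with the aryl ring in `N#Cc1cccc(N=C=O)c1`.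

The step drawn here, read from left to right, is a [2+2] cycloreversion of a beta-lactam to an alkene and an isocyanate.

What the drawing leaves open is the sequence of the two cleavages, together with the position and height of the energy maximum. Energies in this discussion keep to the setting, unless another is named: electronic energy, B3LYP-D3(BJ)/def2-SVP, the gas phase, with a barrier measured from the minimum at the reactant end of the path. Throughout, by bond order is meant the Wiberg bond order in the IAO basis, by charge the IAO charge.

The path is followed here from its reactant end toward its product end. The bonds to watch are C2-C1 and C3-N6. 1% of the way along the stretch of the path in which the bonds change, the electronic energy at B3LYP-D3(BJ)/def2-SVP in the gas phase lies 24.0 kcal/mol above the minimum at the reactant end of the path; C2-C1 measures 1.53 Å (bond order 0.90), C3-N6 measures 1.70 Å (0.88). As for the overall form, the path runs in one stage.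

Do C2-C1 and C3-N6 change together, or one after the other? Along the path C3-N6 changes before C2-C1. Placed on the same scale, C3-N6 is half changed at 48% of the stretch of the path in which the bonds change, and C2-C1 is half changed at 65% of that stretch.

Where does the transition state lie on that stretch? The transition state is reached at 65% of that stretch. How high does the path stand at that point? The calculation gives a barrier that comes to 56.9 kcal/mol above the minimum at the reactant end of the path, in electronic energy at B3LYP-D3(BJ)/def2-SVP in the gas phase. Beside that figure stands a barrier that comes to 59.6 kcal/mol above the minimum at the reactant end of the path, in electronic energy at ωB97M-V/def2-TZVP//B3LYP-D3(BJ)/def2-SVP in the gas phase.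

How far have the bond changes come at the transition state? Judged by how far the bond changes have come at the transition state, 65% on average (under 40% early, over 60% late), the transition state is late; the per cent of the stretch says where it lies on the way, which is another measure. And which of C2-C1 and C3-N6 has come further there? At the transition state, C3-N6 is further along than C2-C1.

Then C2-C1 and C3-N6 are to be read once more. 97% of the way along the stretch of the path in which the bonds change, the electronic energy at B3LYP-D3(BJ)/def2-SVP in the gas phase lies 44.4 kcal/mol above the minimum at the reactant end of the path; C2-C1 measures 2.30 Å (bond order 0.09), C3-N6 measures 2.44 Å (0.01). The path goes on beyond the point at 97% of that stretch: the energy there is still 30.3 kcal/mol above the minimum at the product end of the path. The calculation gives a reaction energy that comes to 14.1 kcal/mol between the minima at the two ends of the path, in electronic energy at B3LYP-D3(BJ)/def2-SVP in the gas phase.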